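What sits at the atoms that react? The methyl group of `C[c:3]1[n:5][cH:2][cH:4][n:1][n:8]1` stands on C3, between N5 and N8, and C4 carries one hydrogen, with N1 and C2 as its ring neighbours; the molecule is a six-membered ring of three carbons and three nitrogens. In `C[C:11]([N+](=O)[O-])=[CH2:7]`, C11 carries a methyl group and a nitro group, and C7 is a methylene end, double-bonded to C11. The product side is `C[C@:3]12[N:5]=[CH:2][C@H:4]([N:1]=[N:8]1)[C@@:11](C)([N+](=O)[O-])[CH2:7]2`.

The step drawn here, read from left to right, is a Diels-Alder reaction of an azine with an alkene.

Which bonds are new, and which are gone? Two bonds form, C3-C7 and C4-C11, and none breaks.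

What becomes of the bonds around them? C7-C11 drops to a single bond. N8-N1 rises to a double bond, and N5-C2 rises to a double bond. C3-N5, C3-N8, N1-C4 and C2-C4 each drop to a single bond.

What is the product? It is a bicycle with C3 and C4 as bridgeheads, linked by three bridges of two atoms each: N5 and C2, N8 and N1, C7 and C11. C3 now has four bonds, to N5, N8, C7 and its methyl group; C4 has four, to N1, C2, C11 and its hydrogen.

All energies are electronic energies in the gas phase; reaction energies are differences between the separate, relaxed molecules of the two sides; the geometries come from B3LYP-D3(BJ)/def2-SVP and stay the same at both levels.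

For this step the calculation gives a reaction energy of -15.2 kcal/mol at M06-2X/def2-TZVP and of -18.7 kcal/mol at ωB97M-V/def2-TZVP; that is a shift of -3.5 kcal/mol.

Within the class, over 586 counted steps, the median shift is -3.1 kcal/mol and eight of ten fall between -3.7 kcal/mol and -2.6 kcal/mol; among those counted, this step lies inside that span.

Given a further step of the class, take 3.1 kcal/mol off its reaction energy at M06-2X/def2-TZVP to estimate the one at ωB97M-V/def2-TZVP, allowing 0.6 kcal/mol, as far as that span reaches from the median; it is the shift's spread that the margin measures: how near either level comes to the true value is another matter.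

On this step: -15.2 kcal/mol less 3.1 kcal/mol gives -18.3 kcal/mol; the value computed at ωB97M-V/def2-TZVP is -18.7 kcal/mol, a gap of 0.4 kcal/mol, inside the margin.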